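In `C[C:2]1=[CH:8][CH:4]=[CH:6]C1.c1coc([CH:5]=[O:3])n1>>C[C@@:2]12C[C@@H:6]([CH:4]=[CH:8]1)[C@H:5](c1ncco1)[O:3]2`, the methyl member of this series, two bonds have to be made, C6-C5 and C2-O3, and no pair of atoms already bonded comes apart. The remaining changes are changes between double and single bonds. C8-C2 drops to a single bond, C6-C4 drops to a single bond, and C5-O3 drops to a single bond. C4-C8 rises to a double bond. The atoms C2, C8, C4, C6, C5 and O3 make up a ring of six atoms at the transition state in each of the four members. Read around that ring, C2 is bonded to C8, C8 to C4 and C4 to C6, and the new bonds C6-C5 and C2-O3 close it through the carbon and the oxygen of the aldehyde.

The two partners can be read directly from the drawing. The diene of this member is `C[C:2]1=[CH:8][CH:4]=[CH:6]C1`, a five-membered carbon ring that holds the double bonds C8-C2 and C6-C4, with C2 and C6 at the two ends of the diene and a methylene carbon linking them. The other partner is `[O:3]=[CH:5]c1ncco1`, an aldehyde with C5 as its carbonyl carbon and O3 as its carbonyl oxygen. C5 is attached to a five-membered ring holding one oxygen and one nitrogen atom, and this partner is identical in all four members.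

What varies is the group on C2. Besides the methyl group, C2 bears a methoxy group in `CO[C:2]1=[CH:8][CH:4]=[CH:6]C1`, a chloro group in `Cl[C:2]1=[CH:8][CH:4]=[CH:6]C1` and a methoxycarbonyl group in `COC(=O)[C:2]1=[CH:8][CH:4]=[CH:6]C1`. C6 carries hydrogen in all of them. The varied group thus stands directly on a reacting atom, at the end of the diene that takes up O3 and away from the end that takes up C5.

As drawn, the members fall into two pairs by the atom that joins the group to C2. In the methyl and methoxycarbonyl members that atom is carbon. In the methoxy and chloro members it is a heteroatom, oxygen in the one and chlorine in the other. The methoxycarbonyl group also brings a non-reacting carbonyl group right next to the double bond C8-C2.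

The products carry this variation onward. In `CO[C@:2]12[CH:8]=[CH:4][C@H:6](C1)[C@H:5](c1ncco1)[O:3]2`, the methoxy product, C2 holds two oxygen atoms, O3 and the oxygen of the methoxy group, whereas in `Cl[C@@:2]12[CH:8]=[CH:4][C@@H:6](C1)[C@@H:5](c1ncco1)[O:3]2`, the chloro product, it holds O3 and chlorine. In `COC(=O)[C@@:2]12[CH:8]=[CH:4][C@@H:6](C1)[C@@H:5](c1ncco1)[O:3]2`, the methoxycarbonyl product, C2 holds O3 and the carbon of the group. In each product the methylene carbon still links C2 and C6, and C5 still bears the five-membered ring of the aldehyde.

Three questions are open at this point. How high is the barrier in each member? Does any other quantity change along with it, such as the reaction energy or the length of a forming bond? And how do the two new bonds compare within one transition state? The discussion below is confined to these four members, and it offers no reason for any ordering; it places one quantity at a time beside the barriers.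

Unless something else is named, an energy here is an electronic energy at ωB97M-V/def2-TZVP on geometries from B3LYP-D3(BJ)/def2-SVP in the gas phase and a barrier is counted from the separated molecules. The members are compared by their exo transition states, and the endo ones are left out. In the calculation, in rising order of the barrier in electronic energy above the separated molecules at ωB97M-V/def2-TZVP//B3LYP-D3(BJ)/def2-SVP in the gas phase: the methoxy member, 10.3 kcal/mol; the methyl member, 14.6 kcal/mol; the chloro member, 17.9 kcal/mol; the methoxycarbonyl member, 20.4 kcal/mol. Across the series the computed values span a range of 10.1 kcal/mol between the lowest and the highest value of the barrier in electronic energy above the separated molecules at ωB97M-V/def2-TZVP//B3LYP-D3(BJ)/def2-SVP in the gas phase in the series.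

The reaction energy is the first quantity to place beside these barriers. On the product side of the calculation, in rising order of the reaction energy in electronic energy between the separate, relaxed molecules of the two sides at ωB97M-V/def2-TZVP//B3LYP-D3(BJ)/def2-SVP in the gas phase: the methoxy member, -15.7 kcal/mol, and the methyl member, -15.3 kcal/mol, about the same; the chloro member, -13.8 kcal/mol; the methoxycarbonyl member, -8.2 kcal/mol.

Does the reaction energy go along with the barrier here?

Among the four members, in every pair that differs in both, the lower barrier in electronic energy above the separated molecules at ωB97M-V/def2-TZVP//B3LYP-D3(BJ)/def2-SVP in the gas phase goes with the lower reaction energy between the separate, relaxed molecules of the two sides; in one further pair the barrier differs though the reaction energy does not.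

The next quantity belongs to the transition state, the distance C6-C5. In the optimised structures, in rising order of the length of C6-C5 at the transition state: the methoxycarbonyl member, 1.93 Å; the chloro member, 1.97 Å, and the methoxy member, 1.97 Å, about the same; the methyl member, 2.01 Å.

And this distance, does it go along with the barrier?

Among the four members, in four of the five pairs that differ in both, the lower barrier in electronic energy above the separated molecules at ωB97M-V/def2-TZVP//B3LYP-D3(BJ)/def2-SVP in the gas phase goes with the longer C6-C5 distance at the transition state, in the other one with the shorter; in one further pair the barrier differs though that distance does not.

The other new bond is C2-O3, formed at the carbon bearing the varied group. For that bond, in rising order of the length of C2-O3 at the transition state: the methyl member, 2.02 Å, and the chloro member, 2.03 Å, and the methoxycarbonyl member, 2.03 Å, about the same; the methoxy member, 2.13 Å.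

A length is one description of a forming bond, and bond order is another. By bond order is meant the Wiberg bond order in the IAO basis, at B3LYP-D3(BJ)/def2-SVP. How evenly do the two new bonds develop in each member? In the calculation, in rising order of the synchronicity at the transition state: the methoxy member, 0.71; the chloro member, 0.83, and the methoxycarbonyl member, 0.83, and the methyl member, 0.87, about the same. How far have they come at the saddle point? On average the two forming bonds stand at 46% of their change in bond order at the transition state of the methyl member, and on average the two forming bonds stand at 42% of their change in bond order at the transition state of the methoxy member. For the remaining pair, on average the two forming bonds stand at 46% of their change in bond order at the transition state of the chloro member, and on average the two forming bonds stand at 49% of their change in bond order at the transition state of the methoxycarbonyl member. Where do these structures stand along the path? The transition state is central in all four members.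

Which of the two new bonds stands further along in the methoxy, chloro and methoxycarbonyl members? At the transition state of the methoxy member, C6-C5 is further along than C2-O3. At the transition state of the chloro member, C2-O3 is less advanced than C6-C5, and at the transition state of the methoxycarbonyl member, C2-O3 is less advanced than C6-C5.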